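`O=C1CC[N+:2](=[CH2:1])[N-:4]1.CCC[CH:7]=[CH2:9]>>CCC[C@H:7]1[CH2:1][N:2]2CCC(=O)[N:4]2[CH2:9]1`

`O=C1CC[N+:2](=[CH2:1])[N-:4]1.COB(OC)[CH:7]=[CH2:9]>>COB(OC)[C@@H:7]1[CH2:1][N:2]2CCC(=O)[N:4]2[CH2:9]1`

Taken from left to right as drawn, each of the two reactions is a 1,3-dipolar cycloaddition of an azomethine imine to an alkene.

The single change between the two structures is the group on C7: a propyl group in the propyl member, bonded through carbon, and a dimethoxyboryl group in the dimethoxyboryl member, bonded through boron. The left-hand side of each reaction holds two molecules. One of them appears in both members: a five-membered ring of two nitrogen atoms, two methylene carbons and a carbonyl carbon. In this ring, N2 carries a positive formal charge and a double bond to the exocyclic methylene carbon C1, while N4 carries a negative formal charge and is bonded to the carbonyl carbon. The other molecule is a terminal alkene, with C9 as its methylene end and C7 bearing the group. The right-hand side of each reaction is one bicyclic molecule, in which a new five-membered ring shares both nitrogen atoms with the original ring. The new bonds are C1-C7 and N4-C9. C1-N2 drops to a single bond, C7-C9 drops to a single bond, and the formal charges on N2 and N4 are gone. The group sits directly on C7, an atom whose bonds change: an alkene carbon on the left-hand side, and on the right-hand side a ring carbon bonded to C1 and C9.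

The four reaction energies are electronic energies, computed at B3LYP-D3(BJ)/def2-SVP; the four numbers rest on the structures optimised in the gas phase; a difference of 1.0 kcal/mol or less is too close to call; above that, the lower reaction energy is the more negative or less positive one; either member's reaction energy is a difference between the separate, relaxed molecules of the two sides: right-hand side less left-hand side.

The propyl member's reaction energy in the gas phase amounts to -42.9 kcal/mol, the dimethoxyboryl member's to -41.3 kcal/mol; the propyl member's reaction energy is the lower of the two, by 1.6 kcal/mol.

Taken in a conductor-like polarizable continuum model of acetonitrile, the reaction energy is -36.8 kcal/mol in the propyl member's case and -34.9 kcal/mol in the dimethoxyboryl member's: the propyl member is lower in reaction energy by 1.9 kcal/mol.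

The difference, the dimethoxyboryl member's reaction energy less the propyl member's, is itself a reaction energy: that of a formal exchange, the dimethoxyboryl member's reaction run forwards and the propyl member's run backwards.

As the medium changes, the propyl member's reaction energy shifts by +6.1 kcal/mol, the dimethoxyboryl member's by +6.4 kcal/mol; with its sign, the difference is +1.6 kcal/mol before and +1.9 kcal/mol after the change, 0.3 kcal/mol apart.

For this class the count runs over 288 pairs, which draw on 303 reactions: a pair's difference changes by a median of 0.8 kcal/mol, against 5.5 kcal/mol for a reaction energy alone, both as sizes; in eight pairs out of ten the change is 1.6 kcal/mol or less; 200 pairs can be ranked in the gas phase, and in the conductor-like model of acetonitrile the ranking is unchanged in 165, reversed in 3 and lost, as too close, in 32; this pair was itself counted for the class.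

For one more pair from the class, carry the difference in the gas phase over unchanged; eight times out of ten the difference in the conductor-like model of acetonitrile lies within 1.6 kcal/mol of that; of the 200 ranked pairs the ranking survives in 165; single reaction energies are shifted at least twice as much, 5.5 kcal/mol against 0.8 kcal/mol in the median; whether the continuum model is right in itself, these counts do not say.

In this pair the difference changes by 0.3 kcal/mol, within the rule's 1.6 kcal/mol; and the propyl member keeps the lower reaction energy from the gas phase to the conductor-like model of acetonitrile.

How often such an estimate holds was counted on some computed cases of the class; for further cases it may hold less often.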